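`c1coc([C@@H:1]2[CH:5]=[CH:8][O:3]2)n1>>c1coc(/[CH:1]=[CH:5]/[CH:8]=[O:3])n1`

`C[Si](C)(C)[C@H:1]1[CH:5]=[CH:8][O:3]1>>C[Si](C)(C)/[CH:1]=[CH:5]/[CH:8]=[O:3]`

As drawn, from left to right, either reaction is a four-electron ring opening of a 2H-oxete.

The single change between the two structures is the group on C1: an oxazol-2-yl ring in the oxazol-2-yl member, bound through the ring carbon that lies between its nitrogen and oxygen, and a trimethylsilyl group in the trimethylsilyl member, bound through silicon. Each reactant is a four-membered ring of three carbons and one oxygen, with one carbon-carbon double bond. The ring runs C1, C5, C8, O3, and C1 is its saturated carbon, bearing one hydrogen besides the group. In both reactions O3-C1 breaks, and no new pair of atoms is joined. C5-C1 rises to a double bond, O3-C8 rises to a double bond, and C8-C5 drops to a single bond. The changed group stands directly on C1, one end of the bond that breaks. Each product is an open-chain unsaturated aldehyde, with C8 as the aldehyde carbon and the group on the alkene carbon C1.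

For either member a barrier is the height above the reactant at its lowest located minimum; the energies at both levels rest on the geometries optimised at B3LYP-D3(BJ)/def2-SVP; a gap is called only where it is larger than 1.0 kcal/mol; every barrier below is an electronic energy in the gas phase.

At M06-2X/def2-TZVP one finds a barrier of 25.5 kcal/mol for the oxazol-2-yl member and of 31.4 kcal/mol for the trimethylsilyl member: the two lie 5.9 kcal/mol apart, and the oxazol-2-yl member has the lower barrier.

At ωB97M-V/def2-TZVP the barrier is 23.4 kcal/mol for the oxazol-2-yl member and 28.3 kcal/mol for the trimethylsilyl member; the oxazol-2-yl member's is the lower by 4.9 kcal/mol.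

The oxazol-2-yl member's barrier moves by -2.1 kcal/mol from M06-2X/def2-TZVP to ωB97M-V/def2-TZVP, the trimethylsilyl member's by -3.1 kcal/mol; taken as the trimethylsilyl member's barrier less the oxazol-2-yl member's, the gap is +5.9 kcal/mol at M06-2X/def2-TZVP and +4.9 kcal/mol at ωB97M-V/def2-TZVP, a move of 1.0 kcal/mol.

Taking the counted pairs of the class together, 368 pairs of 264 reactions, a gap moves by 0.2 kcal/mol in the median where a barrier moves by 2.6 kcal/mol (sizes alone), and by 0.4 kcal/mol or less in eight pairs of ten; 296 of the pairs have a gap that is called at M06-2X/def2-TZVP: at ωB97M-V/def2-TZVP the order is kept in 288 of these, turned round in none and too close to call in 8; the count holds this pair too.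

With a further pair of the class in view, what the gap is at M06-2X/def2-TZVP serves as the estimate at ωB97M-V/def2-TZVP, and 0.4 kcal/mol is what eight of ten keep within; a barrier by itself moves by 2.6 kcal/mol in the median, at least twice as far as a gap (0.2 kcal/mol); these numbers are on the change of level alone, not on how true either level is.

Here the gap moves by 1.0 kcal/mol and so lies beyond the 0.4 kcal/mol that eight of ten keep; the order of the two holds, with the oxazol-2-yl member the lower at M06-2X/def2-TZVP as at ωB97M-V/def2-TZVP.

How often such an estimate holds was counted on some computed cases of the class; for further cases it may hold less often.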